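Look first at what sits on the reacting atoms. In `C[N-:9][N+:2]#[C:4]c1ccc(F)cc1` the carbon C4 carries the fluorophenyl ring, and the nitrogen N9, drawn with the negative charge, carries a methyl group; N2 lies between them with the positive charge. In `Br[C:8]#[CH:1]` the carbon C8 bears the bromine, and C1 bears only a hydrogen. What must happen? The bond C4-C1 forms and the bond N9-C8 forms, and the reacting atoms make a ring of five at the transition state. The product is `Cn1nc(-c2ccc(F)cc2)cc1Br`.

How high should the climb be? The forecaster reasoned that the three-atom partner is a reactive species of high energy, and that its carbon end would reach for the hydrogen-bearing alkyne carbon. It thought that the aryl group would steady this partner somewhat, and that this should add something to the barrier. The forecaster judged the alkyne small enough to cost nothing extra, so it expected a low barrier. For the reaction energy the forecaster argued that pi bonds are traded for two sigma bonds, and that the new ring should bring a stabilisation of its own. It therefore expected a strongly negative value.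

Now you need a convention: the level is ωB97M-V/def2-TZVP//B3LYP-D3(BJ)/def2-SVP in the gas phase and the energies are given in electronic energy, unless something else is named; a barrier is counted from the separated molecules. For this saddle point the calculation finds a barrier in electronic energy above the separated molecules at ωB97M-V/def2-TZVP//B3LYP-D3(BJ)/def2-SVP in the gas phase that comes to 6.7 kcal/mol. On the height of the climb, the blind forecast of 11.0 kcal/mol for the barrier in electronic energy above the separated molecules at ωB97M-V/def2-TZVP//B3LYP-D3(BJ)/def2-SVP in the gas phase lies 4.3 kcal/mol over the calculated value. The whole step comes with a -119.2 kcal/mol reaction energy in electronic energy between the separate, relaxed molecules of the two sides at ωB97M-V/def2-TZVP//B3LYP-D3(BJ)/def2-SVP in the gas phase. The blind forecast of -76.0 kcal/mol for the reaction energy in electronic energy between the separate, relaxed molecules of the two sides at ωB97M-V/def2-TZVP//B3LYP-D3(BJ)/def2-SVP in the gas phase lies 43.2 kcal/mol over the calculated value.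

Is that the one barrier you can quote? Walk through the kinds of energy. With the vibrations at rest included, going from electronic energy to electronic energy with zero-point energy at B3LYP-D3(BJ)/def2-SVP in the gas phase moves the barrier, counted from the separated molecules, by 0.6 kcal/mol, which counts as about the same. Going from electronic energy to enthalpy at B3LYP-D3(BJ)/def2-SVP in the gas phase moves the barrier, counted from the separated molecules, by 0.1 kcal/mol, which counts as about the same. The free energy of activation is the difference in free energy between the transition state and the chosen starting point, thermal and entropic terms included. Here you see that going from electronic energy to free energy (harmonic, 1 atm) at B3LYP-D3(BJ)/def2-SVP in the gas phase raises the barrier, counted from the separated molecules, by 12.1 kcal/mol. Treating the soft vibrations differently, the calculation has a barrier in free energy (low modes after Grimme, 1 atm) above the separated molecules at ωB97M-V/def2-TZVP//B3LYP-D3(BJ)/def2-SVP in the gas phase that comes to 19.1 kcal/mol. Change the standard state and you quote a barrier in free energy (harmonic, 1 M) above the separated molecules at ωB97M-V/def2-TZVP//B3LYP-D3(BJ)/def2-SVP in the gas phase that comes to 16.8 kcal/mol.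

And from where do you count? The two partners can meet in a complex, and from there the same saddle point shows a barrier in electronic energy above the complex of the two partners at ωB97M-V/def2-TZVP//B3LYP-D3(BJ)/def2-SVP in the gas phase that comes to 9.5 kcal/mol. On the distance between the two zeros, counted from the complex of the two partners the barrier in electronic energy at B3LYP-D3(BJ)/def2-SVP in the gas phase is 3.7 kcal/mol higher than counted from the separated molecules. The depth of the complex is no sharp number here: in a double-zeta basis close partners borrow each other's basis functions, and that lowers both the complex and the transition state by a few kcal/mol against the separated molecules.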